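Notes to self on `O[CH:4]=[O:3].C/[CH:1]=[C:9](/C)N>>C[C@H:1]1[C@H:4](O)[O:3][C@@:9]1(C)N`. Two bonds form here: C1-C4 forms between the less substituted alkene carbon of `C/[CH:1]=[C:9](/C)N` and the carbon of `[O:3]=[CH:4]O`, and C9-O3 forms between the amino-bearing carbon and the doubly bonded oxygen. In the drawings C9-C1 drops to a single bond, and C4-O3 drops to a single bond as well. The product `C[C@H:1]1[C@H:4](O)[O:3][C@@:9]1(C)N` is a four-membered ring holding one oxygen, with the hydroxyl group still on C4 and the amino group still on C9. At the transition state the reacting atoms form a ring of four atoms. Which other reactions change the same bonds, and what do their barriers say before this one is looked at?

What makes these reactions one class: C1-C4 and C9-O3 form, and C9-C1 and C4-O3 change their bond order; two reactant molecules; the RGD1 data set, computed anew at B3LYP-D3(BJ)/def2-SVP. Nothing else is shared by rule. The numbers of the class are counted over 40 of the reactions of this class from the RGD1 data set that we have computed anew, each with a path of our own that joins its two ends.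

Before the energies, the convention: unless something else is named, an energy here is an electronic energy at ωB97M-V/def2-TZVP on geometries from B3LYP-D3(BJ)/def2-SVP in the gas phase, and a barrier is counted from the complex of the two partners. How high do the barriers of this set lie? The card has a median barrier of the class of 58.0 kcal/mol in electronic energy above the complex of the two partners. Toward the top of the spread stands a 90th-percentile barrier of the class of 71.6 kcal/mol. The median is my anchor, a number of the set and nothing about my two molecules yet.

What does the card then say for this reaction itself? Checked against the result, the class card's estimate of 58.7 kcal/mol for the barrier in electronic energy above the complex of the two partners at ωB97M-V/def2-TZVP//B3LYP-D3(BJ)/def2-SVP in the gas phase, made without this reaction, came out 23.1 kcal/mol too high. How good is such an estimate over the set? The test by leaving out gives a mean absolute error of 12.3 kcal/mol for the card's own estimate of the barrier in electronic energy (the median of the other members), each member left out in turn.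

Now this reaction's own energies. For the step from the complex to the saddle point the calculation finds a barrier of 35.6 kcal/mol in electronic energy above the complex of the two partners at ωB97M-V/def2-TZVP//B3LYP-D3(BJ)/def2-SVP in the gas phase. Where does the oxygen-containing ring end up against the complex? The two end points of the path are separated by a reaction energy of 4.9 kcal/mol in electronic energy between the minima at the two ends of the path at ωB97M-V/def2-TZVP//B3LYP-D3(BJ)/def2-SVP in the gas phase.

Lengths to finish. How long are the two forming bonds at the saddle points of the set? For the carbon-carbon bond there is a median C1-C4 length of 1.84 Å at the transition states of the class, with a 90th-percentile C1-C4 length of 2.07 Å. For the carbon-oxygen bond there is a median C9-O3 length of 2.13 Å, with a 10th-percentile C9-O3 length of 1.93 Å. Carried over to my case, the class card's estimate of 1.85 Å for C1-C4 at the transition state, made without this reaction, came out 0.22 Å too long. On the other bond, the class card's estimate of 2.12 Å for C9-O3 at the transition state, made without this reaction, came out 0.18 Å too short. The optimised saddle point itself has C1-C4 at 1.63 Å and C9-O3 at 2.30 Å at the transition state. Where on the path does it sit? In the calculation the saddle point is central. Which of the two new bonds has come further there? A word on the measure: bond orders are Wiberg bond orders in the IAO basis, at B3LYP-D3(BJ)/def2-SVP. By that measure C1-C4 is further along than C9-O3 at the transition state.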